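`O=[C:8]1[O:9][NH:4][NH:3][CH2:2]1`

Two bonds have to break here: C2-C8 breaks and N4-O9 breaks. No new bond has to form. The starting material `O=[C:8]1[O:9][NH:4][NH:3][CH2:2]1` is a ring of five atoms as drawn, in which the carbonyl carbon C8 carries the ring oxygen O9 on one side and the methylene carbon C2 on the other, while the nitrogens N3 and N4 link C2 round to O9. Cut the two bonds named above and the molecule leaves as two fragments. One is `[H]/[N:4]=[NH+:3]\[CH2-:2]`, the chain that runs from C2 through N3 to N4. The other is `[O+]#[C:8][O-:9]`, built from C8, O9 and the carbonyl oxygen that was there from the start. In the drawn products N4-N3 rises to a double bond, the bond from C8 to the carbonyl oxygen rises to a triple bond, and the carbon fragment is drawn with formal charges on its two oxygens. At the saddle point the reacting atoms form a ring of five atoms.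

For somebody who only wants to know whether this ring comes apart, the figure of interest is the height of the barrier. A barrier quoted anywhere belongs to one level of theory, though. The saddle point and the minima on both sides of it were optimised at B3LYP-D3(BJ)/def2-SVP, and every other level is a single point on those geometries. How much does the figure change when one goes to each of the other levels? And how high is the barrier at each of them?

Before any energy, the convention: unless something else is named, an energy here is an electronic energy at B3LYP-D3(BJ)/def2-SVP in the gas phase, and a barrier is counted from the minimum at the reactant end of the path.

The shifts come before the barriers. Take away the dispersion term and keep everything else: set against B3LYP-D3(BJ)/def2-SVP, B3LYP/def2-SVP//B3LYP-D3(BJ)/def2-SVP moves the barrier, counted from the minimum at the reactant end of the path, by 0.3 kcal/mol, which counts as about the same, both in electronic energy in the gas phase. Next comes a different functional with a different basis set: set against B3LYP-D3(BJ)/def2-SVP, M06-2X/def2-TZVP//B3LYP-D3(BJ)/def2-SVP raises the barrier, counted from the minimum at the reactant end of the path, by 7.1 kcal/mol, both in electronic energy in the gas phase. The third of the other levels keeps that second basis set: set against B3LYP-D3(BJ)/def2-SVP, ωB97M-V/def2-TZVP//B3LYP-D3(BJ)/def2-SVP raises the barrier, counted from the minimum at the reactant end of the path, by 5.8 kcal/mol, both in electronic energy in the gas phase.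

Now the barriers themselves, in the same order of levels. The calculation finds that on the geometries optimised at B3LYP-D3(BJ)/def2-SVP, the saddle point's and those of the minima on both sides, the barrier in electronic energy above the minimum at the reactant end of the path in the gas phase comes to 6.1 kcal/mol at B3LYP-D3(BJ)/def2-SVP, 6.4 kcal/mol at B3LYP/def2-SVP, 13.2 kcal/mol at M06-2X/def2-TZVP and 11.9 kcal/mol at ωB97M-V/def2-TZVP.

What remains is the energy of the two fragments set against the ring, level by level. At the geometry's own level the step has a reaction energy in electronic energy between the minima at the two ends of the path at B3LYP-D3(BJ)/def2-SVP in the gas phase that comes to -22.8 kcal/mol. With the dispersion term left out it has a reaction energy in electronic energy between the minima at the two ends of the path at B3LYP/def2-SVP//B3LYP-D3(BJ)/def2-SVP in the gas phase that comes to -23.9 kcal/mol. The next level gives a reaction energy in electronic energy between the minima at the two ends of the path at M06-2X/def2-TZVP//B3LYP-D3(BJ)/def2-SVP in the gas phase that comes to -17.9 kcal/mol. The computed value at the remaining level is a reaction energy in electronic energy between the minima at the two ends of the path at ωB97M-V/def2-TZVP//B3LYP-D3(BJ)/def2-SVP in the gas phase that comes to -15.4 kcal/mol.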